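Start with what the drawing alone can vouch for. In `Cl[C:1]([CH:3]=[C:7]=[O:4])=[O:5]` C1 carries the chlorine and a doubly bonded O5, and C3 links C1 to C7, the central carbon of the ketene unit, which ends in O4. In `Fc1ccc([C:9]#[CH:6])cc1` the triple bond joins C9, which bears the fluorophenyl ring, to C6, which bears only hydrogen. The whole step reads `Cl[C:1]([CH:3]=[C:7]=[O:4])=[O:5].Fc1ccc([C:9]#[CH:6])cc1>>Fc1ccc(-[c:9]2[c:7](=[O:4])[cH:3][c:1](Cl)[o:5][cH:6]2)cc1`. The step drawn here, read from left to right, is a [4+2] cycloaddition of an alpha-oxoketene with an alkyne to a 4H-pyran-4-one. Two bonds form, O5-C6 and C7-C9. The drawn product `O=c1cc(Cl)occ1-c1ccc(F)cc1` has a six-membered ring.

What might one suppose from these structures? The forecaster reasoned that C7 would be strongly electrophilic, and it mistook O5 for a weak electrophile, though this carbonyl oxygen is the nucleophilic end of the oxoketene. It reasoned that the fluorophenyl ring on C9 would let the alkyne shift density toward C7. The forecaster expected C7-C9 to change first, and it pictured O5-C6 closing only once the carbon-carbon bond was essentially made. The forecaster expected such a path to run in two stages. It reasoned that the transition state would be central because C7-C9 alone would be substantially formed. The forecaster thought the alkyne would be only mildly nucleophilic, and it reasoned that the reactivity of C7 should keep the barrier in check.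

Now to the path itself, and to what the calculation can vouch for. Unless something else is named, an energy here is an electronic energy at B3LYP-D3(BJ)/def2-SVP in the gas phase, and a barrier is counted from the complex of the two partners. By bond order is meant the Wiberg bond order in the IAO basis, by charge the IAO charge.

Where does the transition state stand? The transition state lies at 37% of the stretch of the path in which the bonds change. What do O5-C6 and C7-C9 look like at that point? 37% into the stretch of the path in which the bonds change, the electronic energy at B3LYP-D3(BJ)/def2-SVP in the gas phase stands at 24.8 kcal/mol above the complex of the two partners; O5-C6 is 2.13 Å long (bond order 0.22), C7-C9 is 2.10 Å long (0.33).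

How high is the barrier, then? The calculation gives a barrier in electronic energy above the complex of the two partners at ωB97M-V/def2-TZVP//B3LYP-D3(BJ)/def2-SVP in the gas phase that comes to 30.6 kcal/mol. Beside it stands a barrier in electronic energy above the complex of the two partners at B3LYP-D3(BJ)/def2-SVP in the gas phase that comes to 24.8 kcal/mol. The blind forecast of 22.0 kcal/mol for the barrier in electronic energy above the complex of the two partners at B3LYP-D3(BJ)/def2-SVP in the gas phase was 2.8 kcal/mol too low.

As for the position of the transition state, the blind forecast that the transition state would be central does not hold: the two forming bonds have made 26% of their change in bond order at the transition state, on average: by that measure (under 40% early, over 60% late) it is early; where it lies on the way, in per cent of the stretch, is another measure.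

Further along the path, what has become of O5-C6 and C7-C9? 75% into the stretch of the path in which the bonds change, the electronic energy at B3LYP-D3(BJ)/def2-SVP in the gas phase stands at 0.1 kcal/mol below the complex of the two partners; O5-C6 is 1.76 Å long (bond order 0.75), C7-C9 is 1.65 Å long (0.86).

At 75% of that stretch the path is not yet at its end: the energy there lies 44.5 kcal/mol above the minimum at the product end of the path. The step has a reaction energy of -44.6 kcal/mol in electronic energy between the minima at the two ends of the path at B3LYP-D3(BJ)/def2-SVP in the gas phase.

Where along the stretch is C7-C9 half changed? C7-C9 is half changed at 49% of the stretch of the path in which the bonds change. And O5-C6? O5-C6 is half changed at 60% of that stretch.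

Do these two bonds change together or one after the other? The blind forecast that C7-C9 would change before O5-C6 along the path has the numbers leaning its way: they put C7-C9 ahead, though not by enough on every measure for a firm call.

And the shape of the path as a whole? The forecast that the path would run in two stages does not hold: the path has a single stage.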